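Start with the groups in `O=[CH:2][O:6]/[N:4]=[N:1]\O`. C2 is a formyl carbon: it carries a hydrogen, a carbonyl oxygen, and the single-bonded oxygen O6. O6 links C2 to N4. N4 is double-bonded to N1, and N1 bears a hydroxyl group. In the product `O=[CH:2]/[N+:4](=[N:1]/O)[O-:6]` the formyl group sits on nitrogen. O6 stays attached to N4 and is drawn with a negative formal charge, while N4 is drawn with a positive one.

So the formyl carbon hops from an oxygen to the neighbouring nitrogen. C2-N4 forms and C2-O6 breaks. O6 and N4 are bonded to each other throughout, so the migrating carbon has to bridge two adjacent atoms on its way across. At the saddle point the reacting atoms C2, O6 and N4 form a ring of three atoms.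

A synthetic chemist reading such a result wants to know two things. How high is the barrier for this shift? And how far does the number depend on the level that is quoted with it?

The convention comes before any number: unless something else is named, an energy here is an electronic energy at B3LYP-D3(BJ)/def2-SVP in the gas phase, and a barrier is counted from the minimum at the reactant end of the path. The saddle point and the minima on both sides were optimised at B3LYP-D3(BJ)/def2-SVP, and every other level here is a single point on those structures.

As for the height of the shift, with the saddle point and the minima on both sides kept as optimised at B3LYP-D3(BJ)/def2-SVP, the barrier in electronic energy above the minimum at the reactant end of the path in the gas phase comes to 40.2 kcal/mol at B3LYP-D3(BJ)/def2-SVP, 40.3 kcal/mol at B3LYP/def2-SVP and 40.9 kcal/mol at ωB97M-V/def2-TZVP.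

Next the other end of the path. Where does the product lie against the reactant? With the geometry's own level the calculation finds a 10.4 kcal/mol reaction energy in electronic energy between the minima at the two ends of the path at B3LYP-D3(BJ)/def2-SVP in the gas phase. Leaving the dispersion term aside yields a 10.8 kcal/mol reaction energy in electronic energy between the minima at the two ends of the path at B3LYP/def2-SVP//B3LYP-D3(BJ)/def2-SVP in the gas phase. The third level returns a 13.7 kcal/mol reaction energy in electronic energy between the minima at the two ends of the path at ωB97M-V/def2-TZVP//B3LYP-D3(BJ)/def2-SVP in the gas phase.

Now the shifts in the barrier, taken against the level of the geometry. For the dispersion term, at B3LYP-D3(BJ)/def2-SVP, in electronic energy, the D3(BJ) dispersion term moves the barrier, counted from the minimum at the reactant end of the path, by 0.0 kcal/mol, which counts as about the same. For the remaining level, set against B3LYP-D3(BJ)/def2-SVP, ωB97M-V/def2-TZVP//B3LYP-D3(BJ)/def2-SVP moves the barrier, counted from the minimum at the reactant end of the path, by 0.7 kcal/mol, which counts as about the same, both in electronic energy in the gas phase.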